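The question is which bonds change in this step, how high its barrier stands, and what that says for a further step of its class. In the reactant, `C[S@:6](=[O:2])[C@@:8]1(c2ccccc2)CCC[CH2:9]1`, C8 carries S6, a phenyl group, C9 and a further ring carbon, while S6 carries O2 and a methyl group, and C9 carries two hydrogens, one of them H9. The ring of the reactant is a saturated five-membered carbocycle. The products are methanesulfenic acid, `C[S:6][OH:2]`, and a phenyl-substituted cyclopentene, `c1ccc([C:8]2=[CH:9]CCC2)cc1`. As drawn, from left to right, this step is a sulfoxide syn elimination. H9 passes from C9 to O2: H9-C9 breaks and H9-O2 forms. C8-S6 breaks. C9-C8 rises to a double bond. The sulfur-oxygen bond is drawn double in the reactant and single in the sulfur product, where O2 bears the former H9. S6 is a stereocentre in the reactant as drawn, and the products carry no stereocentre. Every barrier is taken from the reactant at its lowest located minimum; a solvent model enters by single points alone, on the geometries optimised in the gas phase; every barrier here is an electronic energy at B3LYP-D3(BJ)/def2-SVP. This step's barrier stands at 19.2 kcal/mol in the gas phase and at 20.0 kcal/mol in a conductor-like polarizable continuum model of toluene: the change of medium shifts the barrier by +0.8 kcal/mol. In the class as counted, 106 steps, the median shift of the barrier is +1.1 kcal/mol; eight of ten lie between +0.4 kcal/mol and +1.6 kcal/mol; this step belongs to those counted and lies within that span. As for a further step of this class, the barrier in the conductor-like model of toluene is estimated as the one in the gas phase plus 1.1 kcal/mol; the margin on that is 0.7 kcal/mol (so far does the span reach from its median); the margin tells how well the one medium's barrier can stand in for the other's, nothing on the continuum model's accuracy; at 0.7 kcal/mol the margin is over half of the median's 1.1 kcal/mol: the rule says which way the barrier shifts rather than how far. Worked through for this step, 19.2 kcal/mol plus 1.1 kcal/mol equals 20.3 kcal/mol, while the conductor-like model of toluene gives 20.0 kcal/mol, and that leaves 0.3 kcal/mol, inside the margin; without the 1.1 kcal/mol of the rule the gap is 0.8 kcal/mol. With the geometries unchanged, a better level, ωB97M-V/def2-TZVP, gives this step a gas-phase barrier of 33.7 kcal/mol.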